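How high is the climb from this open chain to a five-membered ring? Here is the step, and keep your eye on the labels: `C/[CH:5]=[CH:8]/[N-:9][N+:6]#[C:7]c1ccncc1>>C[C@H:5]1[CH:8]=[N:9][N:6]=[C:7]1c1ccncc1`. The step drawn here, read from left to right, is a 1,5-electrocyclisation of an N-vinyl nitrile imine.

Read the left side with me. C5 carries the methyl group and is double-bonded to C8. C8 is attached to N9, which bears the formal negative charge. N9 is bonded to N6, which bears the formal positive charge, and N6 is triple-bonded to C7. C7 carries the pyridine ring.

What has to change? One bond forms: C7-C5, and it closes the ring. Nothing breaks outright, but the drawing shifts its multiple bonds. N9-C8 rises to a double bond, and C8-C5 drops to a single bond. C7-N6 is drawn triple on the left and double on the right. So the reacting ends carry the methyl group and the pyridine ring. What does the new bond look like at the top of the path, and where does that point lie between reactant and product?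

Before we answer, a word on terms: the charges are IAO charges and the bond orders are of Wiberg's kind, in the IAO basis, at B3LYP-D3(BJ)/def2-SVP. Start with the distance. The optimised structure has C7-C5 measuring 2.41 Å at the transition state. Set that beside the ring, which has C7-C5 measuring 1.51 Å at the product end of the path. How much bond is there at the saddle point? The calculation finds C7-C5 with a bond order of 0.32 at the transition state, and C7-C5 stands at 27% of its change in bond order. And the old and new double bonds at C8? Look at C8-C5 with a bond order of 1.52 and N9-C8 with a bond order of 1.35. So where are we on the path? This is an early transition state, and the path runs in one stage.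

Now you are ready for the energies. For these, the level is ωB97M-V/def2-TZVP//B3LYP-D3(BJ)/def2-SVP in the gas phase, the energies are given in free energy (low modes after Grimme, 1 atm) and a barrier is counted from the minimum at the reactant end of the path, unless something else is named. How high, then, is the climb? It comes out as a barrier that comes to 13.7 kcal/mol above the minimum at the reactant end of the path, in free energy (low modes after Grimme, 1 atm) at ωB97M-V/def2-TZVP//B3LYP-D3(BJ)/def2-SVP in the gas phase. And where does the step end? The ring `C[C@H]1C=NN=C1c1ccncc1` lies at the end of the path, with a -46.1 kcal/mol reaction energy between the minima at the two ends of the path, in free energy (low modes after Grimme, 1 atm) at ωB97M-V/def2-TZVP//B3LYP-D3(BJ)/def2-SVP in the gas phase.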